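In `[BH3-:9][NH3+:3].N#Cc1cccc([C:7](C(F)(F)F)=[O:8])c1>>[BH2:9][NH2:3].N#Cc1cccc([C@@H:7](C(F)(F)F)[OH:8])c1`, H3-O8 and H9-C7 form, and H3-N3 and B9-H9 break. Both hydrogens come from one molecule, ammonia borane, `[BH3-:9][NH3+:3]`: H9 is one of three hydrogens on B9, and H3 is one of three on N3. B9 and N3 are bonded to each other and bear formal charges as drawn, negative on boron and positive on nitrogen. The second partner, `N#Cc1cccc([C:7](=[O:8])C(F)(F)F)c1`, is a ketone. Its carbonyl carbon C7 is double-bonded to the oxygen O8 and bears a trifluoromethyl group and a benzene ring, and that six-membered ring carries a cyano group meta to the carbon attached to C7. None of the changing bonds lies in the trifluoromethyl group, the cyano group or the ring. Read across the arrow, H9 passes from B9 to C7 and H3 passes from N3 to O8, so each atom of the carbonyl group receives one hydrogen from the adduct. C7-O8 drops to a single bond, and C7 then holds four different groups: the former H9, O8, the trifluoromethyl group and the cyanophenyl ring. The alcohol `N#Cc1cccc([C@H:7]([OH:8])C(F)(F)F)c1` is drawn as one enantiomer, with the former H3 on O8. The other product, `[BH2:9][NH2:3]`, keeps B9 and N3 bonded to each other, with two hydrogens on each atom and no formal charge on either. The question now is how high the saddle point of this transfer of two hydrogens lies.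

Energies are electronic, at B3LYP-D3(BJ)/def2-SVP; the barrier is counted from the complex of the two partners; each number in a solvent rests on single points at the gas-phase geometries and is set against the gas phase; 0.5 kcal/mol or less counts as about the same. The calculation gives a barrier of 6.0 kcal/mol in the gas phase. For acetonitrile, the conductor-like model raises the barrier by 2.3 kcal/mol; SMD raises it by 3.8 kcal/mol. For toluene, the conductor-like model raises the barrier by 1.2 kcal/mol; SMD raises it by 1.6 kcal/mol. The cyano group and the trifluoromethyl group stand unchanged in the product as drawn. In the conductor-like model the barrier comes out 1.1 kcal/mol higher in acetonitrile than in toluene. Charges are IAO charges. The named atoms are B9, N3, H3, C7, O8 and H9 as drawn: H3-O8 and H9-C7 form, H3-N3 and B9-H9 break, and C7-O8 drops to a single bond. At the transition state the named atoms bear 0.11 e less charge, signs aside, than at the reactant end of the path. Of every 100 steps computed alike whose named atoms bear over 0.10 e less charge, signs aside, at the transition state, acetonitrile in the conductor-like model lowers the barrier in 31, leaves it about the same in 35 and raises it in 34: this step is one of the 34 with the higher barrier; in SMD acetonitrile raises this step's barrier.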